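Among the bonds to be made and broken in `C[C@H:3]1[C:4](=O)[CH:7]=[C:9]1c1ccco1>>C/[CH:3]=[C:9](/c1ccco1)[CH:7]=[C:4]=O`, one is broken, C4-C3, and none is made between atoms that stand apart in the reactant. The reactant is a ketone built on a four-membered carbon ring: C3, C4, C7 and C9 make up the ring, with C4 as the carbonyl carbon and a double bond between C7 and C9. C3 is a stereogenic centre that bears a methyl group and a hydrogen, and it is bonded to the carbonyl carbon on one side and to C9 on the other. C7 bears a hydrogen. C9 bears a furan ring, attached through the furan carbon next to the furan oxygen. With the four-membered ring open, C9-C3 rises to a double bond, C7-C9 drops to a single bond and C4-C7 rises to a double bond. The product is an open-chain ketene: C4 now bears two double bonds, one to its oxygen and one to C7, and the new double bond at C3 has the (E) form as drawn. This reaction's class has a card (the numbers of one class's reactions, counted together), which rests on 40 reactions of our own computing; each is, as drawn, an electrocyclic ring opening of a cyclobutenone to a vinylketene; they all start from a 4-methylcyclobutenone with a group at position 3; where a reaction has more than one path, the card counts the one that forms the new stereogenic double bond in the (E) form. Energies are electronic energies at ωB97M-V/def2-TZVP//B3LYP-D3(BJ)/def2-SVP in the gas phase; a barrier counts from the minimum at the reactant end of the path. The card's barriers: median 31.4 kcal/mol; eight in ten from 28.8 kcal/mol to 32.1 kcal/mol. For a member left out, the estimate by the others' median lies 1.0 kcal/mol from its calculated barrier on the mean; it comes within two kcal/mol for 78% of the members. The card's estimate for this reaction, made without it, comes to 31.4 kcal/mol. Computed, this reaction's barrier comes to 31.5 kcal/mol. Of the card's barriers eight in ten fill a range, and this one lies inside it. The estimate came out 0.1 kcal/mol too low, a miss smaller than the card's mean error of 1.0 kcal/mol. At the saddle point, in eight of ten of the card's reactions C4-C3 measures between 2.09 Å and 2.14 Å; the card's estimate is 2.11 Å, the calculated length 2.12 Å.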